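Bonds to make in `C[Si](C)(C)[N:8]=[N+:9]=[N-:2].N#C[CH:6]=[CH2:4]>>C[Si](C)(C)[N:8]1[N:9]=[N:2][C@@H:6](C#N)[CH2:4]1`: N8-C4 and N2-C6, both new on the product side. The step drawn here, read from left to right, is a 1,3-dipolar cycloaddition of an azide to an alkene.

On the left stands trimethylsilyl azide, a chain of three nitrogens: N8 carries the silicon, N9 sits in the middle with a formal plus charge, and N2 is the free end with a formal minus charge. Its partner is acrylonitrile, a two-carbon alkene in which C6 carries the cyano group and one hydrogen, while C4 is a methylene end. On the right stands one neutral molecule, a triazoline. Its ring has five members: three nitrogens and two carbons.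

No bond is drawn as broken outright. What goes is one bond of each of two double bonds: N8-N9 drops to a single bond, and C4-C6 drops to a single bond. In the product, N8 is bonded to silicon, N9 and C4. N2 is bonded to N9 and C6, and the ring's one double bond is drawn between N9 and N2. C6 is now a stereocentre, carrying the cyano group and its hydrogen, and it is drawn with one definite configuration.

Each reaction energy is taken between the separate, relaxed molecules of the two sides; the geometries come from B3LYP-D3(BJ)/def2-SVP and stay the same at both levels; the energies are electronic, in the gas phase. At B3LYP/def2-SVP this step's reaction energy is -10.2 kcal/mol; at B3LYP-D3(BJ)/def2-SVP it is -16.4 kcal/mol: the reaction energy shifts by -6.2 kcal/mol. Among the 636 steps counted for this class, the median shift is -7.5 kcal/mol and eight of ten fall between -9.2 kcal/mol and -6.0 kcal/mol; this step is among those counted and lies inside that span. On a further step of the class, the class's rule gives its reaction energy at B3LYP-D3(BJ)/def2-SVP as the one at B3LYP/def2-SVP less 7.5 kcal/mol, usually to within 1.7 kcal/mol, that span's farthest reach from its median; that margin is on the change of level alone. Worked on this step, -10.2 kcal/mol less 7.5 kcal/mol makes -17.7 kcal/mol, where B3LYP-D3(BJ)/def2-SVP gives -16.4 kcal/mol; 1.3 kcal/mol apart, inside the margin.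

How often such an estimate holds was counted on some computed cases of the class; for further cases it may hold less often.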